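`COC(=O)C[N+:6](=[CH2:4])[O-:5].FC(F)(F)[C:2]#[CH:7]`

Five atoms carry every change in this step, and at the saddle point they stand in one ring: C4, N6 and O5 from `COC(=O)C[N+:6](=[CH2:4])[O-:5]`, C2 and C7 from `FC(F)(F)[C:2]#[CH:7]`. What can be read from the drawings alone? C4 is a methylene carbon, doubly bonded to N6. N6 bears the positive formal charge and the ester-bearing side chain, and O5 bears the negative formal charge. In the alkyne, C2 holds the trifluoromethyl group and C7 holds a hydrogen. C4-C7 forms and O5-C2 forms. C4-N6 drops to a single bond, and the triple bond of the alkyne is drawn as a double bond in the product `COC(=O)C[N:6]1[CH2:4][CH:7]=[C:2](C(F)(F)F)[O:5]1`, a ring of five atoms with the trifluoromethyl group on the carbon next to oxygen.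

The structures say which bonds change. They are silent on the height of the saddle point. Before any energy is quoted, a sceptic asks what kind of energy it is, from where it is counted, and which level found the geometries. The convention is this: unless something else is named, an energy here is an electronic energy at B3LYP-D3(BJ)/def2-SVP in the gas phase, and a barrier is counted from the separated molecules. The saddle point and the minima on both sides were optimised at that level, and every other level is a single point on those structures.

How high is the barrier, then, and what does each of the other levels make of it? Going through the levels by name, keeping the structures of the saddle point and of the minima on both sides as B3LYP-D3(BJ)/def2-SVP gave them, the barrier in electronic energy above the separated molecules in the gas phase is 1.2 kcal/mol at B3LYP-D3(BJ)/def2-SVP, 6.8 kcal/mol at B3LYP-D3(BJ)/def2-TZVP, 2.2 kcal/mol at M06-2X/6-31G(d), 7.3 kcal/mol at M06-2X/def2-TZVP and 5.1 kcal/mol at PBE0-D3(BJ)/def2-TZVP.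

What does the step release? At the geometry's own level the answer is a reaction energy of -58.5 kcal/mol in electronic energy between the separate, relaxed molecules of the two sides at B3LYP-D3(BJ)/def2-SVP in the gas phase. With the other basis set the calculation gives a reaction energy of -49.6 kcal/mol in electronic energy between the separate, relaxed molecules of the two sides at B3LYP-D3(BJ)/def2-TZVP//B3LYP-D3(BJ)/def2-SVP in the gas phase. The next name in the list yields a reaction energy of -65.5 kcal/mol in electronic energy between the separate, relaxed molecules of the two sides at M06-2X/6-31G(d)//B3LYP-D3(BJ)/def2-SVP in the gas phase, and its companion yields a reaction energy of -56.3 kcal/mol in electronic energy between the separate, relaxed molecules of the two sides at M06-2X/def2-TZVP//B3LYP-D3(BJ)/def2-SVP in the gas phase. The remaining level brings a reaction energy of -59.0 kcal/mol in electronic energy between the separate, relaxed molecules of the two sides at PBE0-D3(BJ)/def2-TZVP//B3LYP-D3(BJ)/def2-SVP in the gas phase.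

How far does each barrier stand from the one at the geometry's own level? In the same order, going from B3LYP-D3(BJ)/def2-SVP to B3LYP-D3(BJ)/def2-TZVP//B3LYP-D3(BJ)/def2-SVP, in electronic energy in the gas phase, raises the barrier, counted from the separated molecules, by 5.6 kcal/mol. Next, going from B3LYP-D3(BJ)/def2-SVP to M06-2X/6-31G(d)//B3LYP-D3(BJ)/def2-SVP, in electronic energy in the gas phase, moves the barrier, counted from the separated molecules, by 0.9 kcal/mol, which counts as about the same. Then, going from B3LYP-D3(BJ)/def2-SVP to M06-2X/def2-TZVP//B3LYP-D3(BJ)/def2-SVP, in electronic energy in the gas phase, raises the barrier, counted from the separated molecules, by 6.1 kcal/mol. Finally, going from B3LYP-D3(BJ)/def2-SVP to PBE0-D3(BJ)/def2-TZVP//B3LYP-D3(BJ)/def2-SVP, in electronic energy in the gas phase, raises the barrier, counted from the separated molecules, by 3.9 kcal/mol.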